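How far can I get with this step from the structures alone, and how close does that come to the calculation?

Let us take it slowly, and begin with what the forecaster had in front of it. It could see the structures, the bonds that change, the level, the medium and what was asked. It could see no number of the calculation. You can start from the same place, so here is the step as drawn: `C[C@H:2]1[C:7](c2ccc(Br)cc2)=[CH:9][CH2:8][S:6]1(=O)=O>>C/[CH:2]=[C:7](\c1ccc(Br)cc1)[CH:9]=[CH2:8].O=[S:6]=O`.

As drawn, from left to right, this step is a cheletropic loss of sulfur dioxide from a 3-sulfolene to a diene.

Read the left side atom by atom before you think about energy. The drawn ring has five atoms, and one of them is a sulfur that bears two oxygens. Going round from sulfur, you meet C2, C7, C9 and C8, and then you are back at S6. C2 carries a methyl group and one hydrogen, C7 carries the bromophenyl group, and C8 is a plain methylene carbon. The double bond of the ring lies between C7 and C9. Now read the right side. The bonds C2-S6 and C8-S6 break, and the sulfur leaves with both of its oxygens. C2-C7 rises to a double bond, C9-C8 rises to a double bond, and C7-C9 drops to a single bond. The bromophenyl group ends up on an inner carbon of the diene, and C8 becomes its methylene end.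

With only that much, the forecaster began on the height of the barrier. The forecaster reasoned that the cost of breaking two bonds to sulfur would be offset by the new conjugated pi system and by the entropy gained in releasing a small gas molecule. The bromophenyl group on C7 should stabilize the developing diene and ease the climb a little. From these points the forecaster arrived at a single estimate for the free energy of activation.

Then it turned to the two breaking bonds. The forecaster reasoned that the methyl group on C2 would leave C2-S6 weaker and longer than C8-S6. It expected C2-S6 to be the more stretched of the two at the transition state, with C8-S6 somewhat shorter. Last came the position of the transition state along the path. The forecaster judged the step to be strongly exergonic, and it concluded that the transition state would come early.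

Keep those expectations in mind, because now we go to the calculation, one question at a time.

The level is ωB97X-D/def2-TZVP//B3LYP-D3(BJ)/def2-SVP in the gas phase and the energies are given in free energy (harmonic, 1 atm), unless something else is named; a barrier is counted from the minimum at the reactant end of the path. The path has a single stage. The climb along that path comes out as a 30.1 kcal/mol barrier in free energy (harmonic, 1 atm) above the minimum at the reactant end of the path at ωB97X-D/def2-TZVP//B3LYP-D3(BJ)/def2-SVP in the gas phase. The blind forecast of 33.0 kcal/mol for the barrier in free energy (harmonic, 1 atm) above the minimum at the reactant end of the path at ωB97X-D/def2-TZVP//B3LYP-D3(BJ)/def2-SVP in the gas phase lies 2.9 kcal/mol over the calculated value. The two ends of the path are separated by a reaction energy in free energy (harmonic, 1 atm) between the minima at the two ends of the path at ωB97X-D/def2-TZVP//B3LYP-D3(BJ)/def2-SVP in the gas phase that comes to 10.9 kcal/mol. The forecast that the step would be strongly exergonic does not hold at this level: between these two minima it is endergonic.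

Now the geometry, beginning with the ring as it starts out. The two bonds to sulfur begin with C2-S6 at 1.85 Å at the reactant end of the path and C8-S6 at 1.84 Å. Moving up to the saddle point of the path, take the methyl-bearing side on its own. The optimised structure has C2-S6 at 2.21 Å at the transition state. The forecast of 2.42 Å for C2-S6 is 0.21 Å longer than the calculated value. On the methylene side, the same structure has C8-S6 at 2.38 Å. The forecast of 2.30 Å for C8-S6 is 0.08 Å shorter than the calculated value and counts as a hit. But the expectation that C2-S6 would be the more stretched of the two does not hold: C8-S6 is the longer bond at the transition state.

Lengths are one measure of how far a bond has gone, and bond orders are another, so let us look at those next. By bond order is meant the Wiberg bond order in the IAO basis, by charge the IAO charge, at B3LYP-D3(BJ)/def2-SVP. The two bonds to sulfur show a C2-S6 bond order of 0.40 at the transition state and a C8-S6 bond order of 0.32. In the carbon chain, the calculation has a C2-C7 bond order of 1.28, a C9-C8 bond order of 1.41 and a C7-C9 bond order of 1.46. The sulfur atom shows a charge of 1.90 e on S6 at the reactant end of the path and a charge of 1.52 e on S6 at the transition state. The methyl-bearing carbon shows a charge of -0.28 e on C2 at the reactant end of the path and a charge of -0.17 e on C2 at the transition state, and the methylene carbon shows a charge of -0.44 e on C8 at the reactant end of the path and a charge of -0.32 e on C8 at the transition state.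

That leaves the question of where on the path this structure stands. C2-S6 stands at 49% of its change in bond order, and C8-S6 stands at 58% of its change in bond order. The two breaking bonds have made 54% of their change in bond order on average, and the calculation gives a synchronicity of 0.91 at the transition state. The blind forecast that the transition state would be early does not hold: this is a central transition state.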